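Student: Given this one molecule, which bonds change across the two computed steps, what does each saddle point look like, and how high is each barrier?

Tutor: Let us read the first structure before anything changes. It is `C/C(=C\O)OC(N)=O`, and with labels `C/[C:1]([O:6][C:5](N)=[O:8])=[CH:7]\O`. C1 is a carbon that carries a methyl group, a double bond to C7 and a single bond to O6. C7 carries one hydrogen and a hydroxyl group. O6 is a bridge. On its other side sits C5, and C5 also holds an amino group and a double bond to O8. There is no ring in the drawing. Reading C7, C1, O6, C5 gives four atoms in a row, with C7 and C5 as its unbonded ends.

Our convention, and no finding, settles which of several like atoms carries a label into the next step; apart from that an atom keeps its label through the whole chain. From the first structure to the last, by the labels: C5-C7 and C1-O8 are there at the end and were not at the start; C5-O6 and C7-C1 were there at the start and are not at the end.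

That gives us our questions. Which of these changes belongs to which step? What molecule stands between the two steps? How far has each changing bond come at each saddle point, and how high does each saddle point stand?

Take the first step. In step 1 C5-C7 forms and C5-O6 breaks. The molecule this gives is `CC(=O)C(O)C(N)=O`, with labels `C[C:1](=[O:6])[CH:7](O)[C:5](N)=[O:8]`. Read it against the reactant. C5, with its amino group and its double bond to O8, is bonded to C7 and not to O6. C7 has four single bonds: to its hydrogen, to its hydroxyl group, to C1 and to C5. Between these two drawings C1-C7 drops to a single bond and C1-O6 rises to a double bond. O6 is now the oxygen of a ketone group whose carbon, C1, bears the methyl group.

What does the saddle point look like? The reacting atoms C5, O6, C1 and C7 form a ring of four atoms there. In that ring the optimised structure has C5-O6 at 1.80 Å and C5-C7 at 2.13 Å at the saddle point of step 1. A word on the other measure: bond orders are Wiberg bond orders in the IAO basis and charges are IAO charges, at B3LYP-D3(BJ)/def2-SVP on the data set's geometries. By that measure the breaking bond is C5-O6 with a bond order of 0.46 at the saddle point of step 1 and the forming one C5-C7 with a bond order of 0.32. The two ring bonds that change only their order appear as C1-C7 with a bond order of 1.33 and C1-O6 with a bond order of 1.35.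

Now the height of this saddle point, and for that the conventions come in. What is given here are electronic energies, without zero-point or thermal corrections, at B3LYP-D3/TZVP in the gas phase, and a barrier counts from the molecule before its step, optimised on its own. Bond orders and charges are ours, at B3LYP-D3(BJ)/def2-SVP on the RGD1 data set's geometries; the energies, at B3LYP-D3/TZVP, are the set's own; it tied each saddle point to its reaction by a trained classifier and reports no path followed from any of them at a DFT level. The data set lists step 1 in the opposite direction: there the side told here as the reactant is listed as the product, and the barrier told here is counted from the data set's own energies of the saddle point and of that side. For the first step the calculation finds a barrier of 54.0 kcal/mol for step 1. Alongside it stands a reaction energy of -15.5 kcal/mol for step 1, and for the way back a reverse barrier of 69.5 kcal/mol for step 1.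

Now the second step, whose reactant is the molecule just drawn. In it C7 sits between two carbonyl carbons, C1 and C5, and O8 is the doubly bonded oxygen on C5. Reading O8, C5, C7, C1 gives four atoms in a row, with O8 and C1 as its unbonded ends. In step 2 C1-O8 forms and C7-C1 breaks. The product is `CC(=O)O/C(N)=C\O`, with labels `C[C:1]([O:8]/[C:5](N)=[CH:7]\O)=[O:6]`. C1, with its methyl group and its double bond to O6, is bonded to O8 and not to C7. O8 is the bridge between C1 and C5. Between these two drawings C7-C5 rises to a double bond and C5-O8 drops to a single bond. C7 carries one hydrogen and its hydroxyl group, and C5 carries the amino group.

At this saddle point the reacting atoms C1, O8, C5 and C7 form a ring of four atoms. The computed geometry shows C1-O8 at 1.64 Å and C7-C1 at 2.10 Å at the saddle point of step 2. In bond orders, the forming bond is C1-O8 with a bond order of 0.60 and the breaking one C7-C1 with a bond order of 0.38. Next to them come C7-C5 with a bond order of 1.21 and C5-O8 with a bond order of 1.22. Here the computed energies give a barrier of 56.9 kcal/mol for step 2. The step comes with a reaction energy of 27.8 kcal/mol for step 2, and the way back has a reverse barrier of 29.1 kcal/mol for step 2.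

The last side is reached, and the two steps can be looked at as one chain. The data set computed each step by itself, as a separate entry. Laying them end to end is our doing: one entry's product is the next entry's reactant, and its energies in the two entries agree within 0.05 kcal/mol. Nothing in the numbers says that a molecule would take this road.

The first group of statements is about the two barriers side by side and about heights on this road. Step 2's barrier, 56.9 kcal/mol, is the largest, but step 1's, 54.0 kcal/mol, lies within 3.0 kcal/mol of it: no step of this chain is called the slowest. As for the top, no point of this chain lies higher than the saddle point of step 1, 54.0 kcal/mol above the starting molecule. And at the other side, this chain ends 12.3 kcal/mol above the starting molecule.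

The second group is bookkeeping, one step set on the side beneath it. The product of step 1 lies 15.5 kcal/mol below the starting molecule; step 2's barrier is 56.9 kcal/mol; so its saddle point lies 41.4 kcal/mol above the starting molecule. Counted between points of the chain, the largest rise from a point of this chain to a later saddle point is 56.9 kcal/mol, from the product of step 1 to the saddle point of step 2.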